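Two bonds have to be made in `[N-:5]=[N+:2]=[O:4].C[C:9](C)=[CH:7]C1OCCO1>>C[C:9]1(C)[N:5]=[N:2][O:4][C@@H:7]1C1OCCO1`: O4-C7 and N5-C9. As drawn, no bond breaks outright, while O4-N2 drops to a single bond and C7-C9 drops to a single bond. C9 carries two methyl groups, C7 carries a hydrogen and a five-membered ring with two oxygen atoms, and in the product C9, N5, N2, O4 and C7 make up a new ring of five atoms. As drawn, from left to right, this step is a 1,3-dipolar cycloaddition of nitrous oxide to an alkene.

What is the height of the barrier to this ring closure? One saddle point connects the two ends of the path, yet how many numbers can be quoted for it, and how far apart do they lie? Which kind of energy is meant, and from which starting point is the count taken?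

Those questions need a convention. The setting, unless another is named: electronic energy, ωB97M-V/def2-TZVP//B3LYP-D3(BJ)/def2-SVP, the gas phase, with a barrier measured from the separated molecules. The calculation gives the saddle point a 29.0 kcal/mol barrier in electronic energy above the separated molecules at ωB97M-V/def2-TZVP//B3LYP-D3(BJ)/def2-SVP in the gas phase. Going through the kinds of energy one at a time, the vibrations of the molecules enter with a 30.1 kcal/mol barrier in electronic energy with zero-point energy above the separated molecules at ωB97M-V/def2-TZVP//B3LYP-D3(BJ)/def2-SVP in the gas phase. Next comes a 29.1 kcal/mol barrier in enthalpy above the separated molecules at ωB97M-V/def2-TZVP//B3LYP-D3(BJ)/def2-SVP in the gas phase. Free energy enters with a 42.5 kcal/mol barrier in free energy (harmonic, 1 atm) above the separated molecules at ωB97M-V/def2-TZVP//B3LYP-D3(BJ)/def2-SVP in the gas phase. The treatment of the low modes is a further choice, and it leads to a 42.1 kcal/mol barrier in free energy (low modes after Grimme, 1 atm) above the separated molecules at ωB97M-V/def2-TZVP//B3LYP-D3(BJ)/def2-SVP in the gas phase. The standard state is the reference concentration or pressure of each species to which a free energy refers, and for dissolved species it is a fixed concentration. The saddle point then carries a 40.6 kcal/mol barrier in free energy (harmonic, 1 M) above the separated molecules at ωB97M-V/def2-TZVP//B3LYP-D3(BJ)/def2-SVP in the gas phase, and its counterpart is a 40.2 kcal/mol barrier in free energy (low modes after Grimme, 1 M) above the separated molecules at ωB97M-V/def2-TZVP//B3LYP-D3(BJ)/def2-SVP in the gas phase.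

From where else can the count start, and what does that do to the number? For the same saddle point the calculation then arrives at a 33.4 kcal/mol barrier in electronic energy above the complex of the two partners at ωB97M-V/def2-TZVP//B3LYP-D3(BJ)/def2-SVP in the gas phase. Its free-energy counterpart is a 38.4 kcal/mol barrier in free energy (harmonic, 1 atm) above the complex of the two partners at ωB97M-V/def2-TZVP//B3LYP-D3(BJ)/def2-SVP in the gas phase. How far apart do the two zeros lie? Counted from the complex of the two partners the barrier in electronic energy at B3LYP-D3(BJ)/def2-SVP in the gas phase is 6.6 kcal/mol higher than counted from the separated molecules. The depth of the complex is no sharp number here: in a double-zeta basis close partners borrow each other's basis functions, and that lowers both the complex and the transition state by a few kcal/mol against the separated molecules.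

Where does the step lead? The path closes with a reaction energy of -5.1 kcal/mol in electronic energy between the minima at the two ends of the path at B3LYP-D3(BJ)/def2-SVP in the gas phase. The step shows a reaction energy of -11.2 kcal/mol in electronic energy between the minima at the two ends of the path at ωB97M-V/def2-TZVP//B3LYP-D3(BJ)/def2-SVP in the gas phase.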